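Start at the reactant end of the path, with the two molecules as drawn. Here is the step with its reacting atoms numbered: `CC(=O)/[CH:4]=[N+:5](/C)[CH2-:1].NC(=O)[CH:2]=[CH2:6]>>CC(=O)[C@H:4]1[N:5](C)[CH2:1][CH2:6][C@@H:2]1C(N)=O`.

The first partner, `[CH2-:1]/[N+:5](C)=[CH:4]\C(C)=O`, is built around N5, which carries a methyl group and the formal plus charge. N5 is joined to C1, a methylene end with the formal minus charge, and it is drawn double-bonded to C4, a carbon that bears an acetyl group. The second partner, `[CH2:6]=[CH:2]C(N)=O`, is an alkene with a carbamoyl group on C2 and a bare methylene end at C6.

The step drawn here, read from left to right, is a 1,3-dipolar cycloaddition of an azomethine ylide to an alkene.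

On the right of the arrow the atoms make a five-membered ring with one nitrogen in it. Walking round that ring from C4, one meets N5, C1, C6, C2 and then C4 again. The acetyl group stands on C4 and the carbamoyl group on C2, and both carbons are drawn as stereocentres. The path traced here has an endo transition state, judged by the carbamoyl group.

Two bonds form: C4-C2 and C1-C6. The bond C1-C6 joins the two methylene ends, and C4-C2 joins the two carbons that carry carbonyl groups. C2-C6 and C4-N5 each drop to a single bond. Two new carbon-carbon bonds have to be made, so the thing to watch is the distance across each gap.

A word on the numbers: what follows is electronic energy at B3LYP-D3(BJ)/def2-SVP in the gas phase, with each barrier counted from the complex of the two partners, wherever nothing else is named. The bond orders are of Wiberg's kind, in the IAO basis.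

Look at the two pairs of carbons, C4 with C2 and C1 with C6: at 3% of the stretch of the path in which the bonds change, the electronic energy at B3LYP-D3(BJ)/def2-SVP in the gas phase is 1.3 kcal/mol above the complex of the two partners, with C4-C2 at 2.81 Å (bond order 0.06), C1-C6 at 2.59 Å (0.13).

Where does the transition state lie? 27% of the stretch of the path in which the bonds change lies before the transition state. The climb to that saddle point comes out as a 3.6 kcal/mol barrier above the complex of the two partners, in electronic energy at B3LYP-D3(BJ)/def2-SVP in the gas phase. The second figure for the same climb is a 5.8 kcal/mol barrier above the complex of the two partners, in electronic energy at ωB97M-V/def2-TZVP//B3LYP-D3(BJ)/def2-SVP in the gas phase.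

How far have the bond changes come there, on average? Judged by how far the bond changes have come at the transition state, 24% on average (under 40% early, over 60% late), the transition state is early; the per cent of the stretch says where it lies on the way, which is another measure.

Which of the two new bonds, C4-C2 or C1-C6, has come further at that point? C1-C6 is further along than C4-C2 at the transition state.

Do the two bonds change together or one after the other? Along the path C1-C6 changes before C4-C2.

And where along the stretch does each bond pass the middle of its change? C1-C6 reaches half of its change at 36% of the stretch of the path in which the bonds change, and C4-C2 reaches half of its change at 69% of that stretch.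

The path has a single stage.

The next place to look is C4-C2, the bond between the two carbonyl-bearing carbons, alongside C1-C6: at 75% of the stretch of the path in which the bonds change, the electronic energy at B3LYP-D3(BJ)/def2-SVP in the gas phase is 15.3 kcal/mol below the complex of the two partners, with C4-C2 at 2.14 Å (bond order 0.53), C1-C6 at 1.59 Å (0.93). The path goes on beyond the point at 75% of that stretch: the energy there is still 19.3 kcal/mol above the minimum at the product end of the path. The step has a reaction energy of -34.6 kcal/mol between the minima at the two ends of the path, in electronic energy at B3LYP-D3(BJ)/def2-SVP in the gas phase. For steps of this kind the more reliable ωB97M-V/def2-TZVP puts the reaction energy about 9 kcal/mol lower than B3LYP-D3(BJ)/def2-SVP does, which would make it about -44 kcal/mol for this step.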